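What could the forecaster see, and what not? You should keep that in mind throughout. It had the drawn structures, the bonds that change, the level, the medium and the question. It had no number of the calculation. Here is the reaction as drawn: `[C@H]12C/C(C[C@@]1([C@H](OC)CC([C@@H]2C)=O)C)=C(\C)[C:8]([O-:2])=O.C[CH2:3][Br:1]>>[O:2]([C:8](/C(C)=C1/C[C@H]2[C@](C)(C1)[C@H](OC)CC(=O)[C@@H]2C)=O)[CH2:3]C.[Br-:1]`.

The drawing shows an SN2 attack on an alkyl halide by a carboxylate.

Read the labels with me. O2 is an oxygen of the carboxylate group of the substrate, and that group carries the formal negative charge. C3 is the methylene carbon of the bromoethane and carries Br1. O2-C3 forms and C3-Br1 breaks. The rest of the substrate is a bicyclic skeleton with a ketone and a methoxy group.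

So how hard should this attack be? The forecaster reasoned that delocalised charge would make the carboxylate a weak nucleophile. The forecaster expected the methyl group on C3 to add to the barrier. The forecaster assumed that a tighter transition state would add to it as well. What about the bonds? The forecaster judged bromide a good leaving group. The forecaster expected an exothermic step. The forecaster inferred that the transition state would be fairly early to central. The breaking bond should be stretched beyond its normal length. The forming bond should remain long compared with its final length. The forecaster concluded with one figure for the barrier and one length for each of these two bonds.

Now to the calculation. The neural network potential OrbMol v2 gave both geometries and energies. Numbers mean gas-phase free energy (low modes after Grimme, 298 K, 1 atm), measured from the partners' complex, where nothing else is named.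

How high is the climb? The calculation yields a barrier of 15.0 kcal/mol: the blind guess of 19.0 kcal/mol for the barrier turned out 4.0 kcal/mol too high. The path began from one initial conformer.

What does the saddle point look like? Its geometry has O2-C3-Br1 at 163° at the transition state. Charges and Wiberg bond orders were taken from GFN2-xTB.

Take the carbon-bromine bond, and compare two pictures. The reactant side shows C3-Br1 measuring 1.99 Å at the reactant end of the path. The saddle point has C3-Br1 of length 2.45 Å at the saddle, and the guess of 2.40 Å for C3-Br1 proved 0.05 Å too short. You can also read this bond at the transition state through a C3-Br1 bond order of 0.52. Beside it stands a C8-O2 bond order of 1.38, for the link between O2 and the carboxylate carbon.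

And where does the charge go? The substrate has given up charge at the transition state, and the bromoethane has taken up charge at the transition state.

Take O2-C3 now. The saddle point has an O2-C3 bond order of 0.31 at the saddle point. The product shows O2-C3 at 1.44 Å at the path's end. Set beside that, the optimised saddle point has O2-C3 of length 2.07 Å in the transition structure, and the guess of 2.02 Å for O2-C3 lay 0.05 Å too short. The potential was fitted to ωB97M-V in def2-TZVPD.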